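Start at the reactant end of the path, where no bond has begun to change yet. The step runs `FC(F)(F)[C:4](=[CH:1]/[CH3:9])/[CH:6]=[CH:7]/c1ccccc1>>FC(F)(F)/[C:4]([CH:1]=[CH2:9])=[CH:6]/[CH2:7]c1ccccc1`. The step drawn here, read from left to right, is a [1,5]-sigmatropic hydrogen shift.

Reading the reactant along its chain: C9 is a methyl carbon with three hydrogens, and H9 is one of them. C9 is bonded to C1, which carries one hydrogen. The C1-C4 bond is drawn double. C4 has no hydrogen and bears the trifluoromethyl group. The C4-C6 bond is drawn single, C6 carries one hydrogen, and the C6-C7 bond is drawn double. C7 carries one hydrogen and the phenyl group. So the reactant is a conjugated diene with the methyl group at one terminus and the phenyl group at the other, and the five carbons C9, C1, C4, C6 and C7 form an unbranched chain. H9 starts at one end of that chain and finishes at the other.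

Now the bonds. H9-C9 breaks and H9-C7 forms. No carbon-carbon bond forms or breaks, but all four links of the chain change order. C9-C1 rises to a double bond. C1-C4 drops to a single bond. C4-C6 rises to a double bond. C6-C7 drops to a single bond. Each double bond has moved one position along the chain.

The product is again a conjugated diene, now made up of C9, C1, C4 and C6. C9 is a methylene end with two hydrogens, and with C1 it forms a vinyl group on C4. C4 keeps the trifluoromethyl group, and C6 keeps its one hydrogen. C7 is now a saturated methylene carbon, holding the former H9, one other hydrogen and the phenyl group, and it is joined to the diene through C6.

At the reacting atoms, then: the carbon giving up H9 bears nothing but hydrogens and its link to C1. The carbon taking up H9 bears the phenyl group. The trifluoromethyl group stands on neither of them; it sits on C4, the middle atom of the chain, next to C1 and C6.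

How far a bond has come means the share that it has made of its change in Wiberg bond order between the path's two ends; energies are electronic, at B3LYP-D3(BJ)/def2-SVP, in the gas phase, counted from the minimum at the reactant end of the path. The barrier comes to 35.6 kcal/mol, the reaction energy to +7.5 kcal/mol. The saddle point has H9-C7 at 1.41 Å (bond order 0.47) and H9-C9 at 1.46 Å (bond order 0.44). 52%: so far, on the mean, the two forming and breaking bonds have come at the saddle point; over 508 steps of the class, computed alike, the median is 49%, and the middle eight tenths run from 47% to 51%: this step lies at the upper edge of that span, within a point of its end. Halved at the median of their reaction energies, -3.4 kcal/mol, these steps show a median of 49% at the saddle points of the half with the lower reaction energies and of 50% in the other half: within a point of each other: in this class the two halves do not part; this step is of the half with the higher reaction energies. Three classes computed alike, in the order of their median reaction energies, each with that median and with the median of how far the bonds have come at its saddle points: 145 steps of the kind a 1,3-dipolar cycloaddition of an azide to an alkyne: -66.6 kcal/mol, 22%; 68 steps of the kind a [2+2] cycloaddition of two ketenes to a cyclobutane-1,3-dione: -27.8 kcal/mol, 39%; this step's own class, 508 steps: -3.4 kcal/mol, 49%. On a next step of this step's class allow for 2 points to either side of the class's median: eight of ten or more of its steps lie within that.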